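On seeing `C[C:3]1=[CH:6][CH2:7]C[C@H:4]1[OH:5]` beside the products `C[C:3]#[CH:6]` and `C([CH3:7])[CH:4]=[O:5]`, the forecaster thought of a ring-shaped transfer of hydrogen coupled to a fragmentation. The forecaster pictured the hydroxyl hydrogen shifting from oxygen to carbon while two ring bonds between carbon atoms give way in the same motion. The forecaster reasoned that two strong sigma bonds between carbon atoms would be given up for one carbonyl pi bond and one further pi bond between carbons. It reasoned that the second pi bond of an alkyne should be a weak one. The products were therefore expected to lie above the reactant in energy. The forecaster argued that a fragmentation of that kind should have a transition state that looks like its products, and so it guessed a late one. In the forecaster's view the breaking carbon-carbon bonds would already be long there. The forecaster expected C3-C4 to be stretched well beyond an ordinary single bond. The forecaster expected O5-H5 to be lengthened as well, with the hydrogen lying roughly between oxygen and carbon. For the barrier, the forecaster reasoned that it should stand above the reaction energy by an increment of its own. It thought that this increment should be large because an alkyne fragment, which would tend toward linearity, has to arise inside a cyclic array. The forecaster judged that neutral, uncatalysed fragmentations of this sort would belong to the regime of high temperatures, and it guessed the barrier accordingly.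

What the drawn structures themselves say is this. The reactant is a five-membered ring that carries a methyl group on C3 and a hydroxyl group on C4. C3 is bonded to C4 and doubly bonded to C6, and C6 is bonded to the methylene carbon C7. Between reactant and products C7-H5 forms. O5-H5 breaks, C3-C4 breaks and C6-C7 breaks. C4-O5 rises to a double bond, and the double bond between C3 and C6 is drawn as a triple bond in the product. The six reacting atoms H5, O5, C4, C3, C6 and C7 make up a ring at the transition state.

The energies at B97-D3/def2-mSVP are electronic energies in the gas phase, each side as the set optimised it, the molecules of a side together as one complex: the energies and the saddle point come from the data set of Grambow, Pattanaik and Green, which checked that the motion of the imaginary mode fits the bonds that change and reports no path followed down from the saddle point. Ours, at B3LYP-D3(BJ)/def2-SVP on the set's geometries, are the bond orders (Wiberg, IAO basis), the IAO charges and any energy named at that level.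

The geometry comes before the energies. The reactant has an O5-H5 distance of 0.98 Å in the reactant, a C3-C4 distance of 1.52 Å and a C6-C7 distance of 1.51 Å. The saddle point shows C7-H5 at 1.27 Å and O5-H5 at 1.57 Å and C3-C4 at 1.71 Å and C6-C7 at 2.16 Å at the transition state. On the two carbon-carbon bonds of the ring: C3-C4 at the transition state, 1.71 Å, is shorter than C6-C7, 2.16 Å. The bond orders put the same question in another measure, and the bond order of C6-C7 at the transition state, 0.38, is smaller than that of C3-C4, 0.70. The hydrogen is described by a C7-H5 bond order of 0.57 at the transition state and an O5-H5 bond order of 0.26. The two bonds that gain multiple-bond character show a C4-O5 bond order of 1.27 and a C3-C6 bond order of 2.12.

How far has each bond come at the saddle point? For the hydrogen transfer, O5-H5 has made 71% of its change in bond order, and C7-H5 has made 59% of its change in bond order. For the ring bonds, C6-C7 has made 63% of its change in bond order, and C3-C4 has made 29% of its change in bond order. Set against each other, C6-C7 is further along than C3-C4 at the transition state, and at the transition state, C3-C4 is less advanced than O5-H5. Over the whole set, the four forming and breaking bonds have made 55% of their change in bond order on average at the transition state.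

The charges on the transfer site are the next item. The calculation gives 0.33 e on H5 in the reactant and -0.25 e on C7. At the saddle point it gives 0.23 e on H5 at the transition state and -0.37 e on C7.

Then the energies. The calculation gives a barrier above the reactant that comes to 103.6 kcal/mol. For the step as a whole it gives a reaction energy that comes to 32.9 kcal/mol. For the back reaction it gives a reverse barrier above the products' complex that comes to 70.7 kcal/mol.

The verdicts come item by item. On the oxygen-hydrogen distance: the blind forecast of 1.30 Å for O5-H5 at the transition state is 0.27 Å shorter than the calculated value. On the ring bond next to the hydroxyl carbon: the forecast of 2.15 Å for C3-C4 is 0.44 Å longer than the calculated value. On the position of the saddle point: the blind forecast that the transition state would be late does not hold: the saddle point is central. On the height: the blind forecast of 52.0 kcal/mol for the barrier lies 51.6 kcal/mol under the calculated value.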